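In `[CH3:3]/[CH:1]=[CH:4]/N` an amino group sits on C4, one end of the C4-C1 double bond, and the other end, C1, carries the methyl carbon C3 with its hydrogen H3. In `C/[N:7]=[CH:5]\N` the C5-N7 double bond has an amino group on C5 and a methyl group on N7. The reaction as drawn is `N/[CH:4]=[CH:1]/[CH3:3].C/[N:7]=[CH:5]\N>>C[NH:7][CH:5](N)[CH:4](N)[CH:1]=[CH2:3]`. C5-C4 forms, N7-H3 forms and C3-H3 breaks. C4-C1 drops to a single bond, C3-C1 rises to a double bond and C5-N7 drops to a single bond. At the transition state the reacting atoms form a ring of six atoms.

The forecaster reasoned that the amino group on C5 would push electron density into the C5-N7 double bond and blunt its electrophilicity. The bond to C4 would also be made at the wrong end of the carbon-carbon double bond for its nucleophilicity. The forecaster concluded that the step would be kinetically slow. The forecaster pictured the approach of C5 to C4 as the organizing motion. H3 should slide from C3 to N7 only once that contact had developed substantially. The transition state should sit roughly midway between the two ends, with the carbon-carbon bond partly formed and the hydrogen partway across. One concerted stage through one transition state was expected.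

What follows is electronic energy at B3LYP-D3(BJ)/def2-SVP in the gas phase wherever nothing else is named, with each barrier counted from the complex of the two partners. Bond orders are Wiberg bond orders in the IAO basis.

Where does the transition state lie? The transition state lies at 39% of the stretch of the path in which the bonds change. At that saddle point the bonds to watch are C5-C4, N7-H3 and C3-H3: 39% into the stretch of the path in which the bonds change, the electronic energy at B3LYP-D3(BJ)/def2-SVP in the gas phase stands at 38.0 kcal/mol above the complex of the two partners; C5-C4 is 2.33 Å long (bond order 0.28), N7-H3 is 1.19 Å long (0.58), C3-H3 is 1.55 Å long (0.31). The climb to this point comes out as a 38.0 kcal/mol barrier in electronic energy above the complex of the two partners at B3LYP-D3(BJ)/def2-SVP in the gas phase. Beside it stands a 45.5 kcal/mol barrier in electronic energy above the complex of the two partners at ωB97M-V/def2-TZVP//B3LYP-D3(BJ)/def2-SVP in the gas phase. The blind forecast of 33.0 kcal/mol for the barrier in electronic energy above the complex of the two partners at B3LYP-D3(BJ)/def2-SVP in the gas phase was 5.0 kcal/mol too low. Regarding the place of the saddle point, the blind forecast that the transition state would be central holds: judged by how far the bond changes have come, the transition state is central.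

Do C5-C4 and N7-H3 change together or one after the other? The forecast that C5-C4 would change before N7-H3 along the path is one that the numbers lean against: they put N7-H3 ahead, though not by enough on every measure for a firm call. Each of the three bonds has its own mark on the path: C5-C4 reaches half of its change at 56% of the stretch of the path in which the bonds change, N7-H3 reaches half of its change at 35% of that stretch, and C3-H3 reaches half of its change at 34% of that stretch. At the transition state, N7-H3 is further along than C5-C4. As for the profile as a whole, the blind forecast that the path would run in one stage holds: the path has a single stage.

Past the saddle point, attention stays on C5-C4, N7-H3 and C3-H3: 98% into the stretch of the path in which the bonds change, the electronic energy at B3LYP-D3(BJ)/def2-SVP in the gas phase stands at 12.1 kcal/mol above the complex of the two partners; C5-C4 is 1.72 Å long (bond order 0.83), N7-H3 is 1.01 Å long (0.88), C3-H3 is 2.15 Å long (0.03). At 98% of that stretch the path is not yet at its end: the energy there lies 10.8 kcal/mol above the minimum at the product end of the path. The whole step has a reaction energy of 1.3 kcal/mol in electronic energy between the minima at the two ends of the path at B3LYP-D3(BJ)/def2-SVP in the gas phase. On the same geometries the more reliable ωB97M-V/def2-TZVP gives this step a reaction energy of -2.1 kcal/mol. In electronic energy the step is therefore downhill, not uphill.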